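`CCO[C:1](=[O:6])[CH2:3][OH:8]`

Study note on the groups at the reacting atoms, in ethyl glycolate and its hemiacetal isomer: an ester group at C1 and a hydroxyl group at C3, with C1 and C3 bonded directly: `CCO[C:1](=[O:6])[CH2:3][OH:8]>>CCO[C@@H:1]([OH:6])[CH:3]=[O:8]`. In this step a carbon-hydrogen bond forms, a hydrogen-oxygen bond forms, a carbon-hydrogen bond breaks, a hydrogen-oxygen bond breaks, a carbon-oxygen single bond becomes a double bond and a carbon-oxygen double bond becomes a single bond; the steps of its class, steps that start from one molecule, taken from two public data sets and computed anew, all share this pattern of bonds between the same elements. For the class it counts which bonds change and which of them share an atom, nothing else in the molecule; no member has more than 10 non-hydrogen atoms. Now the named atoms. C1 is the ester carbon: O6 is its carbonyl oxygen, the ethoxy oxygen is its single-bonded neighbour, and C3 is its one carbon neighbour. C3 is a methylene carbon, and H3 is the one of its two hydrogens that moves. O8 is the hydroxyl oxygen on C3 and bears H8. Two hydrogens change partners in this step. On the carbon side, C3-H3 breaks and C1-H3 forms, which puts H3 on the ester carbon. On the oxygen side, O8-H8 breaks and O6-H8 forms, which puts H8 on the carbonyl oxygen. C3-O8 rises to a double bond, and C1-O6 drops to a single bond. At the saddle point the reacting atoms form a ring of six atoms. New in the product: a hemiacetal carbon at C1, drawn with a defined configuration, bonded to an aldehyde carbon at C3. On geometries from B3LYP-D3(BJ)/def2-SVP throughout: electronic energies in the gas phase, with barriers from the minimum at the reactant end of the path. From M06-2X/def2-TZVP to ωB97M-V/def2-TZVP this step's barrier goes from 60.5 kcal/mol to 59.5 kcal/mol: by -1.0 kcal/mol. In its class, 80 steps computed alike, the same change comes to -0.9 kcal/mol in the median and to between -1.5 kcal/mol and -0.3 kcal/mol in eight of ten: this step lies inside that span. Take the barrier at M06-2X/def2-TZVP of a next step computed alike and add the median of its class; the barrier at ωB97M-V/def2-TZVP should lie within 0.6 kcal/mol of that: the sum lay that near in eight of ten or more of the steps counted. If nothing is added, this step's barrier at M06-2X/def2-TZVP is 1.0 kcal/mol off the one at ωB97M-V/def2-TZVP; adding the median gives 59.6 kcal/mol and leaves 0.1 kcal/mol: within the allowance. The 80 steps counted include this step.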